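What does this step do to its atoms, and how high is its barrier?

Let us begin with the drawing: `C[C:3]#[N+:2][CH-:8]/[C:7](C)=[N:5]/c1cc(F)cc(F)c1>>C[c:3]1[n:2][cH:8][c:7](C)[n:5]1-c1cc(F)cc(F)c1`. As drawn, from left to right, this step is a ring closure of a C-imidoyl nitrile ylide to an imidazole.

Now take the groups one at a time. At one end of the open chain stands C3, which carries a methyl group and is triply bonded to N2. N2 bears the formal positive charge and is joined to C8, which carries one hydrogen and the formal negative charge. C8 is joined to C7, which carries the second methyl group and is doubly bonded to N5, the other end of the chain. N5 carries a phenyl ring with a fluorine on each of its two meta carbons.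

The new bond is C3-N5, drawn between the two ends of that chain. C3 has two neighbours in the reactant and three in the product: N2, N5 and the carbon of its methyl group. N5 ends up bonded to three carbons: C3, C7 and the phenyl carbon. Three drawn bonds change their order as well: C3-N2 drops to a double bond, C8-C7 rises to a double bond, and C7-N5 drops to a single bond. The product is a five-membered ring of three carbons and two nitrogens, and it is drawn with no formal charge on any atom.

The level is B3LYP-D3(BJ)/def2-SVP throughout, and the kind of energy is electronic; the zero of every barrier is the reactant at its lowest located minimum; no structure was relaxed in a solvent model: each such model acts on the gas-phase geometries as they are. This step has a barrier of 1.2 kcal/mol in the gas phase and one of 2.4 kcal/mol in a conductor-like polarizable continuum model of acetonitrile, a shift of +1.2 kcal/mol with the change of medium. Across the 64 steps counted in this class, the median of the shifts is +0.9 kcal/mol, and +0.4 kcal/mol to +1.3 kcal/mol is the span of eight in ten; this step is one of the counted; it lies within that span. If a further step of this class is in question, the estimate of the barrier in the conductor-like model of acetonitrile is the value in the gas phase plus 0.9 kcal/mol; the margin on that is 0.5 kcal/mol (so far does the span reach from its median); the margin is as wide as the shift scatters in the class and says nothing of a model's accuracy; with 0.5 kcal/mol of margin on 0.9 kcal/mol, eight cases of ten share the sign of the shift, while its size runs from +0.4 kcal/mol to +1.3 kcal/mol. Taking this step as the case, 1.2 kcal/mol plus 0.9 kcal/mol is 2.1 kcal/mol; the barrier computed in the conductor-like model of acetonitrile is 2.4 kcal/mol, so that 0.3 kcal/mol lies between the two, inside the margin; with nothing added the gap would be 1.2 kcal/mol.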